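`[H]/N=[C:9]1\[C-:6](O)[C@@H:7](N)[N@H+:5]1O`

With N5-C7 to break and C6-C7 to rise to a double bond in `[H]/N=[C:9]1\[C-:6](O)[C@@H:7](N)[N@H+:5]1O>>[H]/N=[C:9](\[C:6](O)=[CH:7]\N)[NH:5]O`, how far and which way does the barrier of this step move between two calculations, and what is there to allow for on a next step of its class? A class here gathers steps in which the same bonds change; in this step a carbon-nitrogen bond breaks and a carbon-carbon single bond becomes a double bond; its fellow members are steps that start from one molecule, from a public data set, recomputed here. The class takes in which changing bonds share an atom and leaves out all else in a structure; in size the members go up to 10 non-hydrogen atoms. The reactant is a four-membered ring made of C9, C6, C7 and N5, and it carries two formal charges. N5 holds the positive charge and bears a hydrogen and a hydroxyl group besides its ring bonds to C7 and C9. C6 holds the negative charge and bears a hydroxyl group. C7 bears a hydrogen and an amino group. C9 carries an exocyclic double bond to an imine nitrogen with its hydrogen. The product is a neutral open chain: its new double bond joins C6, with its hydroxyl group, to C7, with its hydrogen and amino group, and N5, now parted from C7, stands on C9 as a neutral nitrogen bearing a hydrogen and a hydroxyl group. Both barriers are electronic energies in the gas phase, counted from the minimum at the reactant end of the path, on geometries from B3LYP-D3(BJ)/def2-SVP. This step's barrier is 4.6 kcal/mol at M06-2X/def2-TZVP and 4.1 kcal/mol at ωB97M-V/def2-TZVP: it moves by -0.5 kcal/mol. Its class, 87 steps computed alike, has a median of -0.9 kcal/mol for that change, with eight of ten from -1.5 kcal/mol to -0.3 kcal/mol: this step lies inside that span. Take the barrier at M06-2X/def2-TZVP of a next step computed alike and add the median of its class; the barrier at ωB97M-V/def2-TZVP should lie within 0.6 kcal/mol of that: it held in eight of ten or more of these steps. With nothing added this step's barriers at M06-2X/def2-TZVP and at ωB97M-V/def2-TZVP lie 0.5 kcal/mol apart; once the median is added the distance is 0.4 kcal/mol (the sum: 3.7 kcal/mol): within the allowance. This step is itself among the 87 steps counted.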